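The enone `C[C:7](=[O:4])/[CH:3]=[C:9](\[CH3:1])C1OCCO1` carries a methyl group on C7, and C7 also bears the carbonyl oxygen O4. C7 is joined to C3, which bears one hydrogen, and C3 is double-bonded to C9. C9 bears two groups: the methyl carbon C1, whose three hydrogens include H1, and a five-membered ring holding two oxygens, attached through the ring carbon that lies between those oxygens. O4, C7, C3, C9 and C1 form a chain, with O4 at one end and H1 on C1 at the other. The reaction as drawn is `C[C:7](=[O:4])/[CH:3]=[C:9](/C1OCCO1)[CH3:1]>>C/[C:7]([OH:4])=[CH:3]/[C:9](C1OCCO1)=[CH2:1]`. As drawn, from left to right, this step is a [1,5] sigmatropic shift of hydrogen from a methyl group, cis to the carbonyl group, to the oxygen of an enone or enal, giving a dienol. The H1-C1 bond breaks and the H1-O4 bond forms. Along the chain, C7-O4 drops to a single bond, C3-C7 rises to a double bond, C9-C3 drops to a single bond, and C1-C9 rises to a double bond. The product `[CH2:1]=[C:9](/[CH:3]=[C:7](/C)[OH:4])C1OCCO1` has a new hydroxyl group on C7, with O4 bearing the former H1, and a new methylene end, C1, double-bonded to C9. In the steps of this class one molecule passes through the saddle point; either barrier is a height above the reactant at its lowest located minimum; energies, harmonic frequencies and geometries are from B3LYP-D3(BJ)/def2-SVP, gas phase. To the electronic barrier is added the change in zero-point energy, the energy that a molecule's vibrations keep even at absolute zero. This step has an electronic barrier of 28.7 kcal/mol; with zero-point energy it stands at 26.1 kcal/mol: a correction of -2.6 kcal/mol. The class is counted over 225 steps: their median correction is -2.6 kcal/mol, and four in five of them fall between -2.8 kcal/mol and -2.5 kcal/mol; the step told here lies inside that range. The rule to carry over: electronic barrier less 2.6 kcal/mol gives the barrier with zero-point energy, within 0.2 kcal/mol for at least four in five counted steps. Here: 26.1 kcal/mol with the median correction, 26.1 kcal/mol by the calculation: 0.0 kcal/mol apart, inside the margin.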